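How high is the barrier in this molecule? The drawing comes first: `[cH:7]1[c:5]([c:1](cc(OC)c1)[Cl:3])-[c:2]1[n:9]([CH:8]2CC2)c(=O)c2c(cc(n2[n:6]1)C)C(CC)CC`. The moving part is C5-C2, which joins the aryl carbon C5 to the ring carbon C2 of the fused heterocycle. No bond forms or breaks: this is the passage of two linked aromatic rings through one plane. Of the four atoms beside the axis, C7 bears a hydrogen, C1 bears a chlorine, N6 is bare and N9 bears a branched alkyl carbon. The neural network potential OrbMol v2 gave the energies and geometries.

The forecaster pictured the rings driven toward a common plane and weighed each side of the axis. The chlorine on C1 pointed at the lone pair of N6, a mild contact with that nitrogen bare, though the electron pairs still repelled and exacted a cost. The graver contact lay across the axis, where H7 was pushed toward the cyclopropyl group on N9, which could swing or tilt its methine hydrogen H8 aside yet could not leave entirely. Some conjugation near the flat form, outward splaying of the bonds at C2 and C5, and gentle buckling of the rings were judged to keep the peak within bounds. This passage was taken as the favourable one, with the chlorine kept away from the cyclopropyl group, and the forecaster settled on a barrier of middling height. For the start, the flanking chlorine and cyclopropyl group were thought to hold the rings well twisted, with the bare N6 side allowing some residual conjugation short of a perpendicular arrangement.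

Barriers count from the starting form, as gas-phase electronic energy. The computation finds a barrier of 14.9 kcal/mol. The path started from one starting conformer. The guess for the barrier, 9.5 kcal/mol, was 5.4 kcal/mol too low. In the first minimum the twist of one ring against the other is about 65°, at the saddle point 17°, in the second minimum about 70°. The forecast of 70° for the twist at the start was about 5° too wide. At the transition state C1 faces N6 and C7 faces N9. Where C1 passes N6, Cl3···N6 closes to 2.81 Å at the saddle point. Where C7 passes N9, the nearest approach is H7···H8 at 2.08 Å. The torsion angle C1-C5-C2-N9 measures 159° at the transition state. The angle C1-C5-C2 is 122° in the first minimum, 123° at the saddle point and 123° in the second minimum. C5-C2 moves from 1.48 Å in the first minimum to 1.50 Å in the transition structure and to 1.49 Å in the second minimum. The potential was fitted to ωB97M-V with def2-TZVPD. The end minus the start is 0.6 kcal/mol, too little to call one the lower. The passage with C1 facing N9 was not computed.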